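`CC(C)(C)[C:3]#[N:10].N=[CH2:2]>>[H]/N=[CH:2]\[N:10]=[CH:3]\C(C)(C)C` is the first reaction of this case, and `O[CH:12]=[O:6].C/[N:7]=[N:8]/N>>C[N:7]1[O:6][CH:12](O)[N:8]1N` is the second. Of the addition of methanimine to a nitrile with a hydrogen shift and the addition of formic acid to a triazene with closure of a ring, which has the higher barrier, and what becomes of the gap between them on the way from electronic energy to free energy?

The first reaction starts from the nitrile `CC(C)(C)[C:3]#[N:10]`, pivalonitrile, and the imine `N=[CH2:2]`, methanimine. The nitrile carbon C3 carries a tert-butyl group and is joined to N10 by a triple bond. The hydrogens of the tert-butyl group sit on its three methyl groups, and none of them bears a label. Methanimine has a single carbon, C2, doubly bonded to an unlabelled nitrogen. C2 bears the named hydrogen H2 and a second hydrogen, and the nitrogen bears a hydrogen of its own.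

Two bonds form here. C2-N10 joins the imine carbon to the nitrile nitrogen, and H2-C3 puts the named hydrogen on the nitrile carbon. H2-C2 breaks, and C3-N10 drops to a double bond. C3 bore no hydrogen at the start, and in the product it bears H2. N10 ends bonded to two carbons, C2 and C3. What stands at the end is `[H]/N=[CH:2]\[N:10]=[CH:3]\C(C)(C)C`, an open chain that runs from the unlabelled nitrogen through C2 and N10 to C3, with the tert-butyl group at its end. C2 keeps its second hydrogen and its double bond to the unlabelled nitrogen, and that nitrogen keeps its hydrogen. The start had one triple and one double bond between carbon and nitrogen; the end has two double bonds between these elements, and a new single bond between them links the two halves of the chain.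

The second reaction starts from formic acid `O[CH:12]=[O:6]` and the triazene `C/[N:7]=[N:8]/N`. In formic acid, C12 bears a hydrogen and a hydroxyl group and is doubly bonded to O6. The triazene is a chain of three nitrogens: a methyl group sits on N7, N7 is doubly bonded to N8, and N8 carries an amino group.

Two bonds form here too, N8-C12 and N7-O6. C12-O6 drops to a single bond, N8-N7 drops to a single bond, and no bond breaks outright. The product `C[N:7]1[O:6][CH:12](O)[N:8]1N` carries a ring of four atoms, N7, O6, C12 and N8 in that order. The methyl group stays on N7, the amino group on N8, and the hydroxyl group and the hydrogen on C12. O6 ends with single bonds to C12 and N7, and N8 with three single bonds, to N7, C12 and the amino nitrogen. The hydrogens of this reaction sit on the methyl group, the amino group, the hydroxyl group and C12, and each stands in the product where it stood at the start.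

At the transition state of each reaction the reacting atoms form a ring of four atoms. For the nitrile and methanimine these are H2, C2, N10 and C3. For formic acid and the triazene they are O6, C12, N8 and N7.

Each reaction makes one new carbon-nitrogen bond; the other new bond is a carbon-hydrogen bond in the first reaction and a nitrogen-oxygen bond in the second. All species are drawn with no formal charges. The drawings part in much else: the first reaction ends in an open chain and the second in a ring, the first carries a tert-butyl group, and the second carries methyl, amino and hydroxyl groups. Oxygen appears in the second reaction alone. Side by side, in the first reaction a hydrogen is among the atoms whose bonds form or break, in the second reaction none is; both start from two molecules and end as one; the two are paired because their electronic barriers lie within 5.0 kcal/mol, their heavy atoms within three, they share no molecule and are not of one class.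

The level is ωB97M-V/def2-TZVP on geometries from B3LYP-D3(BJ)/def2-SVP in the gas phase throughout; each barrier is counted from the separated molecules. Zero-point and thermal terms come from a frequency calculation at B3LYP-D3(BJ)/def2-SVP, at 298.15 K.

The barrier of the first reaction, kind by kind, in kcal/mol: 79.1 (electronic energy), 76.8 (with zero-point energy), 76.2 (enthalpy), 87.1 (free energy, harmonic, 1 atm), 85.8 (free energy, low modes after Grimme, 1 M). The second reaction's barrier in kcal/mol: electronic energy 84.0; with zero-point energy 84.8; enthalpy 83.9; free energy (harmonic, 1 atm) 96.8; free energy (low modes after Grimme, 1 M) 95.1.

From 1 atm to 1 M both free-energy barriers fall by 1.9 kcal/mol at 298.15 K (RT ln 24.46): in each reaction two molecules become one saddle point. The low modes' treatment after Grimme moves the first reaction's barrier by about +0.5 and the second's by about +0.2 kcal/mol in the last step, apart from the standard state.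

In electronic energy the second reaction's barrier is the higher by 4.9 kcal/mol, in free energy (low modes after Grimme, 1 M) by 9.3 kcal/mol: the gap has grown by 4.4 kcal/mol. Step by step, the first reaction's barrier less the second's changes by -3.1 with zero-point energy, by +0.3 on the way to enthalpy, by -2.0 on the way to free energy and by +0.4 kcal/mol in the last step; a plus raises the first reaction's barrier against the second's. Of the four steps zero-point energy moves the gap most; in 57 of every 100 pairs of this kind (a hydrogen at the changing bonds in one reaction alone; both from two molecules to one) chosen as this one is, computed alike, in which one step leads at all, the same step leads. Zero-point energy shifts the first reaction's barrier by -2.3 and the second reaction's by +0.8 kcal/mol; the lower of the two steps is the first reaction's.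

H2-C2 sits in methanimine, where it joins the named hydrogen to the imine carbon. As drawn, the first reaction starts with twelve bonds to hydrogen, the second with seven. Above 2,500 cm-1 the first reaction has twelve modes in the two separate molecules and eleven at the saddle point, the second seven and seven; in both the first count equals the number of bonds to hydrogen atoms; H2-C2, the one bond to hydrogen that breaks in the first reaction, stands beside one such mode that is missing at its saddle point; the second reaction has no bond to hydrogen that breaks and keeps every such mode. The modes above 2,500 cm-1 move the first reaction's barrier by -4.0 and the second's by -0.2 kcal/mol: the first reaction's part is the lower; all other modes together move the first's by +1.7 and the second's by +1.0 kcal/mol. As in 67 of 100 pairs of this kind, the reaction with a hydrogen among the atoms whose bonds form or break has the lower zero-point step; this share is counted over all pairs of the kind, and asks only which zero-point step is the lower. The modes above 2,500 cm-1 are the stretches of the bonds to hydrogen; in the first reaction the hydrogen whose bond breaks has no such stretch at the saddle point, and that stretch's zero-point energy comes off the barrier; all other modes together close again 0.7 kcal/mol of the gap of 3.8 kcal/mol that the modes above 2,500 cm-1 put between the two zero-point steps.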